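`C=C/[CH:6]=[CH:4]\[CH:7]=[CH:8]/[CH2:2]c1ncco1>>C=C[CH2:6]/[CH:4]=[CH:7]\[CH:8]=[CH:2]\c1ncco1`

`C=C/[CH:6]=[CH:4]\[CH:7]=[CH:8]/[CH2:2]C1CCC1>>C=C[CH2:6]/[CH:4]=[CH:7]\[CH:8]=[CH:2]\C1CCC1`

As drawn, from left to right, either reaction is a [1,5]-sigmatropic hydrogen shift.

What stays the same in both reactions is the carbon chain and the shift made along it. Each starting molecule is an open chain with three double bonds in a row, a vinyl end on one side and a methylene carbon, C2, on the other. Reading from that methylene, the chain runs C2, C8, C7, C4, C6, then the vinyl group. In the oxazol-2-yl member and the cyclobutyl member alike, the H2-C2 bond breaks and the H2-C6 bond forms. C8-C7 drops to a single bond and C4-C6 drops to a single bond, while C2-C8 rises to a double bond and C7-C4 rises to a double bond. The one group that changes is bonded directly to C2, the atom that gives up H2. The oxazol-2-yl group is a five-membered ring of three carbons, one nitrogen and one oxygen, joined through the carbon between nitrogen and oxygen. The cyclobutyl group is a saturated four-carbon ring. In each product the group stands on C2 of the C2-C8 double bond, which is conjugated with C7-C4, and C6 is a methylene carbon bearing the vinyl end.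

One set of geometries, from B3LYP-D3(BJ)/def2-SVP, serves both kinds of energy, and the harmonic frequencies come from there too; all barriers here come from one level, B3LYP-D3(BJ)/def2-SVP, in the gas phase; no lower barrier is named where the two lie within 1.0 kcal/mol; either member's barrier starts from the reactant at its lowest located minimum; a free energy here means 298.15 K and an ideal gas at 1 atm for every molecule.

In electronic energy the calculation gives 35.3 kcal/mol for the oxazol-2-yl member and 39.7 kcal/mol for the cyclobutyl member: the oxazol-2-yl member has the lower barrier, by 4.4 kcal/mol.

In free energy one finds a barrier of 33.4 kcal/mol for the oxazol-2-yl member and of 37.6 kcal/mol for the cyclobutyl member; between the two lies a gap of 4.2 kcal/mol, the oxazol-2-yl member being the lower.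

The barriers move by -1.9 kcal/mol for the oxazol-2-yl member and by -2.1 kcal/mol for the cyclobutyl member between electronic energy and free energy; taken as the cyclobutyl member's barrier less the oxazol-2-yl member's, the gap is +4.4 kcal/mol in electronic energy and +4.2 kcal/mol in free energy, a move of 0.2 kcal/mol.

Across 243 counted pairs of 139 reactions in this class, the median size of a barrier's move is 1.7 kcal/mol, that of a gap's move 0.3 kcal/mol; 0.7 kcal/mol or less is the move of eight gaps in ten; 113 of the pairs have a gap that is called in electronic energy: in free energy the order is kept in 102 of these, turned round in none and too close to call in 11; this pair is one of those counted.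

Should a further pair of this class come up, what the gap is in electronic energy serves as the estimate in free energy, and eight of ten stay within 0.7 kcal/mol of that; against a gap's 0.3 kcal/mol, a barrier's own median move is 1.7 kcal/mol: twice as much or more; none of these numbers says how accurate the harmonic treatment is.

Here the gap moves by 0.2 kcal/mol, which is within the allowance of 0.7 kcal/mol; the order of the two holds, with the oxazol-2-yl member the lower in electronic energy as in free energy.

How often such an estimate holds was counted on some computed cases of the class; for further cases it may hold less often.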